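We start with the anion on the board, `COc1c[c:2]2c(cc1F)[c:7]([C:5](=[O:3])[O-:10])[n:9][o:4]2`. A carboxylate group, C5 with its O3 and O10, sits on C7 of the five-membered ring. C7 is bonded to N9, N9 to O4, and O4 to C2 of the benzene ring, which also carries a methoxy group and a fluorine atom. Between C5 and O4 stand two atoms, C7 and N9.

Now the whole step as drawn: `COc1c[c:2]2c(cc1F)[c:7]([C:5](=[O:3])[O-:10])[n:9][o:4]2>>COc1c[c:2]([O-:4])c([C:7]#[N:9])cc1F.[C:5](=[O:3])=[O:10]`. As drawn, from left to right, this step is a Kemp decarboxylation, in which a 1,2-benzisoxazole-3-carboxylate loses carbon dioxide as the N-O bond breaks, drawn as one step.

Let us read off what has to change. Two bonds break, C5-C7 and N9-O4, and no bond forms. C5 leaves with O3 and O10 as carbon dioxide, `[O:3]=[C:5]=[O:10]`. C7 and N9 end as the cyano group of `COc1c[c:2]([O-:4])c([C:7]#[N:9])cc1F`, and O4 stays on C2 and carries the negative charge that stood on O10 in the reactant as drawn.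

Several things are open. Do the two breakages run through one saddle point with nothing in between, or does an intermediate sit on the path? If they share one, which bond moves first? How far has each travelled at the top, and where does the charge go?

The path has a single stage. Let us take the lengths. We begin from C5-C7 measuring 1.53 Å at the reactant end of the path and N9-O4 measuring 1.41 Å. The saddle point shows 1.80 Å for C5-C7 and 2.12 Å for N9-O4 at the transition state.

Now the bond orders: the charges are IAO charges and the bond orders are of Wiberg's kind, in the IAO basis. The bond order of C5-C7 at the transition state, 0.50, is larger than that of N9-O4, 0.36. Which bond has covered the greater share of its way? C5-C7 has covered 45% of the way to its product bond order at the transition state, and N9-O4 has covered 67% of the way to its product bond order. At the transition state, N9-O4 is further along than C5-C7. As for the sequence, along the path N9-O4 changes before C5-C7.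

Where between the two ends does the saddle point stand? The two breaking bonds have made 56% of their change in bond order on average at the transition state, and the transition state is central. How evenly do the two bonds travel? The optimised structure has a synchronicity of 0.81 at the transition state.

And the charge: does O4 take it up on the way to the top? The calculation has O4 with a charge of -0.21 e at the reactant end of the path, then O4 with a charge of -0.52 e at the transition state.

How high is the top? Here the level is B3LYP-D3(BJ)/ma-def2-SVP (with p functions on hydrogen) in a conductor-like polarizable continuum model of acetonitrile, energies are told in electronic energy and a barrier is measured from the reactant at its lowest located minimum, save where something else is named; the geometries were optimised in that medium too. Keeping the structures of the saddle point and of the minima on both sides as B3LYP-D3(BJ)/ma-def2-SVP (with p functions on hydrogen) gave them, the barrier in electronic energy above the reactant at its lowest located minimum in a conductor-like polarizable continuum model of acetonitrile is 20.9 kcal/mol at B3LYP-D3(BJ)/ma-def2-SVP (with p functions on hydrogen), 18.2 kcal/mol at B3LYP-D3(BJ)/def2-TZVP, 29.9 kcal/mol at M06-2X/def2-TZVP and 28.7 kcal/mol at ωB97M-V/def2-TZVP.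

Does the surrounding continuum enter that height? The barrier, counted from the reactant at its lowest located minimum, rises by 12.5 kcal/mol on the way from the gas phase into a conductor-like polarizable continuum model of acetonitrile, at B3LYP-D3(BJ)/ma-def2-SVP (with p functions on hydrogen), both on the geometries optimised in a conductor-like polarizable continuum model of acetonitrile, in electronic energy.

Where does the step end? It closes with a -21.3 kcal/mol reaction energy at B3LYP-D3(BJ)/ma-def2-SVP (with p functions on hydrogen) in a conductor-like polarizable continuum model of acetonitrile, in electronic energy, between the separate, relaxed molecules of the two sides.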